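At the reactant end of the path two separate molecules stand, each with every bond as drawn. The reaction, with labels on the reacting atoms, is `C[C:8](C)=[N+:5]=[N-:7].CCC[C:1](C)=[CH2:6]>>CCC[C@@:1]1(C)[C:8](C)(C)[N:5]=[N:7][CH2:6]1`. In the left partner, a chain of three atoms runs from C8 through N5 to N7. C8 carries two methyl groups and is doubly bonded to N5, N5 holds a formal positive charge, and N7 at the end of the chain holds a formal negative charge. In the right partner, C1 bears a methyl group and a propyl group and is doubly bonded to the methylene end C6.

As drawn, from left to right, this step is a 1,3-dipolar cycloaddition of a diazo compound to an alkene.

The drawn product tells what must change. Two bonds form: C8-C1 and N7-C6. They close a ring of five atoms, and going round it one meets C1, C8, N5, N7 and C6. C8-N5 drops to a single bond, and C1-C6 drops to a single bond. The formal charges on N5 and N7 are gone in the drawing of the product, and C1 now carries the methyl group, the propyl group and two ring bonds. What the drawing leaves open comes next, one question at a time: where the transition state lies, how high it stands, and what separates the two ends of the path.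

Following the path takes energies and bond orders. Unless something else is named, an energy here is an electronic energy at B3LYP-D3(BJ)/def2-SVP in the gas phase and a barrier is counted from the complex of the two partners. Charges are IAO charges and bond orders are Wiberg bond orders in the IAO basis. The atoms to watch are C8 and C1, and N7 and C6. 1% into the stretch of the path in which the bonds change, the electronic energy at B3LYP-D3(BJ)/def2-SVP in the gas phase stands at 8.9 kcal/mol above the complex of the two partners; C8-C1 is 2.81 Å long (bond order 0.05), N7-C6 is 2.59 Å long (0.06).

Where does the transition state lie? The transition state is reached at 43% of the stretch of the path in which the bonds change.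

How far have the two forming bonds come at that point? The two forming bonds have made 35% of their change in bond order at the transition state, on average: by that measure (under 40% early, over 60% late) it is early; where it lies on the way, in per cent of the stretch, is another measure.

How high does the path go? In the calculation, the climb comes out as a 19.4 kcal/mol barrier at B3LYP-D3(BJ)/def2-SVP in the gas phase, in electronic energy, above the complex of the two partners. Beside it stands a 21.6 kcal/mol barrier at ωB97M-V/def2-TZVP//B3LYP-D3(BJ)/def2-SVP in the gas phase, in electronic energy, above the complex of the two partners.

What lengths do C8-C1 and N7-C6 reach towards the close of the stretch? 98% into the stretch of the path in which the bonds change, the electronic energy at B3LYP-D3(BJ)/def2-SVP in the gas phase stands at 13.4 kcal/mol below the complex of the two partners; C8-C1 is 1.78 Å long (bond order 0.87), N7-C6 is 1.57 Å long (0.94).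

At 98% of that stretch the path is not yet at its end: the energy there lies 11.9 kcal/mol above the minimum at the product end of the path. The calculation gives a reaction energy of -25.3 kcal/mol at B3LYP-D3(BJ)/def2-SVP in the gas phase, in electronic energy, between the minima at the two ends of the path. B3LYP-D3(BJ)/def2-SVP puts this step's reaction energy too high: on the same geometries ωB97M-V/def2-TZVP gives -34.8 kcal/mol.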